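`CN(C)/[CH:2]=[CH:7]\[O:1][CH2:6]/[CH:8]=[CH:5]/C>>CN(C)[C@H:2]([C@H:5](C)[CH:8]=[CH2:6])[CH:7]=[O:1]` On the way to the transition state, is it the methylene carbon next to the ether oxygen whose charge changes most toward the negative? As drawn, the reactant is an allyl vinyl ether: a crotyl group is tied through its methylene carbon to the oxygen of an enol ether, and the far carbon of that enol ether bears a dimethylamino group. The product is an aldehyde with the amino group on the neighbouring carbon. One bond forms, C2-C5, and one breaks, O1-C6.

In e, and in the order reactant end of the path, transition state, product end, the labelled atoms bear these IAO charges, at B3LYP-D3(BJ)/def2-SVP: C2 -0.09, -0.05, -0.04; C7 -0.05, 0.07, 0.26; O1 -0.36, -0.45, -0.37; C6 -0.03, -0.19, -0.29; C8 -0.16, -0.17, -0.13; C5 -0.11, -0.11, -0.11. C6 is the methylene carbon of the crotyl group, bonded to the ether oxygen in the reactant and drawn as the terminal vinyl carbon of the product, and among the labelled atoms C6 has become more negative by 0.16 e on the way to the transition state, more than any other. C7 is the enol ether carbon that holds the oxygen and is drawn as the aldehyde carbon of the product; on the way to the transition state C7 has become more positive by 0.12 e: the largest such shift among the labelled atoms. Of the whole shift in charge on the labelled atoms about half lies before the transition state.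

Bond by bond, the Wiberg order (IAO basis, at B3LYP-D3(BJ)/def2-SVP) at the reactant end of the path, the transition state, the product end: C2-C5 0.00, 0.17, 0.92; O1-C6 0.94, 0.33, 0.00; C7-O1 1.01, 1.42, 1.94; C6-C8 1.02, 1.45, 1.97; C2-C7 1.75, 1.36, 0.96; C8-C5 1.91, 1.50, 1.01. The reacting atoms form a ring of six atoms at the transition state, a chair, in which the oxygen to methylene link O1-C6 lies opposite the new link C2-C5 between the amino-bearing carbon and the methyl-bearing alkene carbon; among the bonds that form or break the one furthest along at the transition state is O1-C6, which breaks, at 65% of its change in bond order; the one least far along is C2-C5, which forms, at 18%. Reactant end of the path, transition state, product end: in that order, the sum of the Wiberg orders of the changing bonds that end at one atom: C6 (O1-C6 and C6-C8): 1.96, 1.78, 1.97, the transition state's the lowest of the three; C7 (C7-O1 and C2-C7): 2.76, 2.78, 2.90, the transition state's neither the lowest nor the highest of the three by as much as 0.10. For this passage through the chair, with O1-C6 and C2-C5 exchanged in the same step, the calculation gives a 29.4 kcal/mol barrier in electronic energy above the reactant at its lowest located minimum at ωB97M-V/def2-TZVP//B3LYP-D3(BJ)/def2-SVP in the gas phase.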